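`COc1ccc(/[CH:7]=[S+:3]/[O-:1])cc1.FC(F)(F)[C:6]#[CH:4]`

Student: How do I follow this sulfine and this alkyne along the path to the ring?

Tutor: Begin with the ring of five atoms in which the bonds change: C7, S3, O1, C6 and C4. Here is the reaction as drawn, with those atoms labelled: `COc1ccc(/[CH:7]=[S+:3]/[O-:1])cc1.FC(F)(F)[C:6]#[CH:4]>>COc1ccc([C@@H:7]2[S:3][O:1][C:6](C(F)(F)F)=[CH:4]2)cc1`. The step drawn here, read from left to right, is a 1,3-dipolar cycloaddition of a sulfine (a thiocarbonyl oxide) to an alkyne.

Walk round the ring with me: from C7 to S3, from S3 to O1, from O1 to C6, from C6 to C4, and from C4 back to C7. Three of those links are already there on the left of the arrow: C7-S3, S3-O1 and C4-C6. The other two are the new ones, so two bonds form: C7-C4 and O1-C6.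

Now read the groups off the drawing. C7 carries a hydrogen and the aromatic ring with its methoxy group, and it is drawn double to S3. S3 bears a formal plus charge and O1 a formal minus charge. On the alkyne, C6 carries the trifluoromethyl group and C4 carries a hydrogen. The drawing also fixes which end goes where: C4 ends up on C7, and C6 ends up on O1. On the right of the arrow, C7-S3 drops to a single bond, C4-C6 is drawn as a double bond, and S3 sits in the ring between C7 and O1 with no formal charge on either S3 or O1.

To walk the path we need two conventions. What follows is electronic energy at B3LYP-D3(BJ)/def2-SVP in the gas phase wherever nothing else is named, with each barrier counted from the complex of the two partners. The charges are IAO charges and the bond orders are of Wiberg's kind, in the IAO basis.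

Keep your eye on two pairs of atoms, C7 with C4 and O1 with C6. At 2% of the stretch of the path in which the bonds change the electronic energy at B3LYP-D3(BJ)/def2-SVP in the gas phase is 5.6 kcal/mol above the complex of the two partners, with C7-C4 at 2.64 Å (bond order 0.06), O1-C6 at 2.47 Å (0.07).

Where does the transition state lie? The transition state comes at 39% of the stretch of the path in which the bonds change.

How high is the barrier there? The calculation puts it at a barrier in electronic energy above the complex of the two partners at B3LYP-D3(BJ)/def2-SVP in the gas phase that comes to 12.6 kcal/mol. Beside it stands a barrier in electronic energy above the complex of the two partners at ωB97M-V/def2-TZVP//B3LYP-D3(BJ)/def2-SVP in the gas phase that comes to 19.2 kcal/mol.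

How much of their change have C7-C4 and O1-C6 made at the transition state? The two forming bonds have made 29% of their change in bond order at the transition state, on average: by that measure (under 40% early, over 60% late) it is early; where it lies on the way, in per cent of the stretch, is another measure. Along the path the bonds change in one stage.

Now return to the same two pairs, C7 with C4 and O1 with C6. At 97% of the stretch of the path in which the bonds change the electronic energy at B3LYP-D3(BJ)/def2-SVP in the gas phase is 39.5 kcal/mol below the complex of the two partners, with C7-C4 at 1.63 Å (bond order 0.96), O1-C6 at 1.40 Å (1.01). Mind you, the point at 97% of that stretch is not the path's end: its energy stands 20.6 kcal/mol above the minimum at the product end of the path. The calculation gives a reaction energy in electronic energy between the minima at the two ends of the path at B3LYP-D3(BJ)/def2-SVP in the gas phase that comes to -60.1 kcal/mol. Oxidised sulfur needs a larger basis than def2-SVP. This step's reaction energy is better taken from ωB97M-V/def2-TZVP, which on the same geometries gives -52.9 kcal/mol.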